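`[C-:1]#[O+:7].C[N:6](C)[C:9](=O)O`

Notes to self on a pair of carbon monoxide insertions. What the drawings give: in both members the carbon of `[C-:1]#[O+:7]`, C1, ends up between N6 and C9. The hydroxy member is `[C-:1]#[O+:7].C[N:6](C)[C:9](=O)O>>C[N:6](C)[C:1](=[O:7])[C:9](=O)O` and the methylamino member is `[C-:1]#[O+:7].CN[C:9](=O)[N:6](C)C>>CN[C:9](=O)[C:1](=[O:7])[N:6](C)C`. N6 is the dimethylamino nitrogen in both. C9 is a carbonyl carbon in both. C1-C9 forms, N6-C1 forms, N6-C9 breaks. In the reactant C1 is bonded to O7 alone, and in the product it is a carbonyl carbon bonded to N6 and C9. The one thing that varies is the remaining group on C9: a hydroxy group in `C[N:6](C)[C:9](=O)O`, a methylamino group in `CN[C:9](=O)[N:6](C)C`. The varied group therefore sits directly on an atom that gains one bond and gives up another. At the saddle point C1, N6 and C9 form a three-membered ring, with O7 outside it.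

What would one expect from that alone? The forecaster reasoned that the barrier should depend on how available the N6 lone pair is to C1 and on how readily N6 and C9 separate. It argued that a hydroxy oxygen would donate weakly into the carbonyl, so that N6 would be tied up more strongly in conjugation. The forecaster thought that C9 would then carry a developing positive charge poorly. For the methylamino group the forecaster pictured a competing donor that would share the conjugation with N6, which should leave N6 a better nucleophile toward C1. It reasoned that this group would also stabilise C9 as the nitrogen withdraws. The forecaster expected the methylamino member to have the lower barrier, by a clear margin.

Convention for the energies: unless something else is named, an energy here is an electronic energy at B3LYP-D3/TZVP in the gas phase, and a barrier is counted from the separate reactants, each as the data set optimised it on its own. The energies are the RGD1 data set's own, at B3LYP-D3/TZVP; the set assigned each saddle point to its reaction with a trained classifier and reports no path followed from any of them at a DFT level; bond orders and charges are ours, at B3LYP-D3(BJ)/def2-SVP on the data set's geometries. On which member comes out where: the blind forecast that the methylamino member would have the lower barrier does not hold: the barrier in electronic energy at B3LYP-D3/TZVP in the gas phase (above the separate reactants, each as the data set optimised it on its own) for the methylamino member, 62.0 kcal/mol, is higher than that for the hydroxy member, 60.4 kcal/mol. The difference as computed: the barrier in electronic energy at B3LYP-D3/TZVP in the gas phase (above the separate reactants, each as the data set optimised it on its own) of the methylamino member lies 1.6 kcal/mol above that of the hydroxy member. As for the size of the gap, the blind forecast of 3.0 kcal/mol for the gap by which the methylamino member would lie below the other, both barriers taken in electronic energy at B3LYP-D3/TZVP in the gas phase (above the separate reactants, each as the data set optimised it on its own), came out 4.6 kcal/mol too large.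

Now the two saddle points, bond by bond. For what the words mean: the bond orders are of Wiberg's kind, in the IAO basis and the charges are IAO charges, at B3LYP-D3(BJ)/def2-SVP on the data set's geometries. The varied group stands on C9. The bond to ask about at once is the one that C9 gives up, N6-C9: the share of its change in bond order that N6-C9 has made at the transition state of the hydroxy member, 44%, and that at the transition state of the methylamino member, 46%, are about the same. Then the new bond at C9: the share of its change in bond order that C1-C9 has made at the transition state of the hydroxy member, 87%, is larger than the share of its change in bond order that C9-C1 has made at the transition state of the methylamino member, 68%. Within the hydroxy member, C1-C9 is further along than N6-C1 at the transition state of the hydroxy member, and C1-C9 is further along than N6-C9 at the transition state of the hydroxy member. For the methylamino member I keep to the plain shares given in these comparisons. The remaining bond, between N6 and the incoming carbon: the share of its change in bond order that N6-C1 has made at the transition state of the methylamino member, 54%, is larger than that at the transition state of the hydroxy member, 43%. On overall position, the transition state is central in both members.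

Charges on the ring atoms next. At the substituted carbon, the charge on C9 at the transition state of the hydroxy member, 0.52 e, is more positive than that at the transition state of the methylamino member, 0.45 e. At the inserting carbon, the charge on C1 at the transition state of the hydroxy member, 0.36 e, is more positive than that at the transition state of the methylamino member, 0.22 e. The nitrogen carries -0.18 e on N6 at the transition state of the hydroxy member and -0.16 e on N6 at the transition state of the methylamino member.

The energy of the step itself: the reaction energy in electronic energy at B3LYP-D3/TZVP in the gas phase (between the molecules of the two sides, each as the data set optimised it on its own) for the methylamino member, -16.0 kcal/mol, is lower than that for the hydroxy member, -3.7 kcal/mol.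

Which bond's share at the transition state goes with the barrier in this pair?

In this pair the lower barrier in electronic energy at B3LYP-D3/TZVP in the gas phase goes with the smaller share of its change in bond order that N6-C1 has made at the transition state.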